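Look with me at the ring of five reacting atoms at the saddle point of this step, `CC(=O)[N-:5]/[N+:6](C)=[N:7]/C.COC[CH:3]=[CH2:9]>>COC[C@@H:3]1[N:5](C(C)=O)[N:6](C)[N:7](C)[CH2:9]1`. The ring holds N5, N6, N7, C9 and C3.

As drawn, from left to right, this step is a 1,3-dipolar cycloaddition of an azimine to an alkene.

What can you read off the drawing? N5 carries the acetyl group and a negative formal charge, N6 carries a methyl group and a positive formal charge, and N7 carries a methyl group and a double bond to N6. In the alkene, C3 bears the methoxymethyl group and C9 is the methylene end. Two bonds form: N7-C9 and N5-C3. C9-C3 drops to a single bond, and N7-N6 drops to a single bond. The saddle point on this path is exo.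

Where was that saddle point found? It was optimised, with the minima on both sides, at B3LYP-D3(BJ)/def2-SVP in the gas phase, and every other level here is a single point on those geometries. So you have two questions. How high is the barrier at each level? And how far does the number differ from one level to the next?

Unless something else is named, an energy here is an electronic energy at B3LYP-D3(BJ)/def2-SVP in the gas phase, and a barrier is counted from the separated molecules.

Take the shifts one level at a time, each counted from the geometry's own level. In electronic energy in the gas phase, the change from B3LYP-D3(BJ)/def2-SVP to B3LYP/6-31G(d)//B3LYP-D3(BJ)/def2-SVP raises the barrier, counted from the separated molecules, by 9.6 kcal/mol. Now come two levels that share a functional, one basis set after the other. In electronic energy in the gas phase, the change from B3LYP-D3(BJ)/def2-SVP to M06-2X/6-311+G(d,p)//B3LYP-D3(BJ)/def2-SVP raises the barrier, counted from the separated molecules, by 5.4 kcal/mol. With the second basis set, in electronic energy in the gas phase, the change from B3LYP-D3(BJ)/def2-SVP to M06-2X/def2-TZVP//B3LYP-D3(BJ)/def2-SVP raises the barrier, counted from the separated molecules, by 8.4 kcal/mol. The remaining level has a functional of its own. In electronic energy in the gas phase, the change from B3LYP-D3(BJ)/def2-SVP to PBE0-D3(BJ)/def2-SVP//B3LYP-D3(BJ)/def2-SVP lowers the barrier, counted from the separated molecules, by 1.1 kcal/mol.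

What, then, are the barriers themselves? Your reference point is a 5.6 kcal/mol barrier in electronic energy above the separated molecules at B3LYP-D3(BJ)/def2-SVP in the gas phase. In the same order of levels, the calculation next has a 15.2 kcal/mol barrier in electronic energy above the separated molecules at B3LYP/6-31G(d)//B3LYP-D3(BJ)/def2-SVP in the gas phase. The pair of levels with one functional opens with an 11.1 kcal/mol barrier in electronic energy above the separated molecules at M06-2X/6-311+G(d,p)//B3LYP-D3(BJ)/def2-SVP in the gas phase. Its second member has a 14.1 kcal/mol barrier in electronic energy above the separated molecules at M06-2X/def2-TZVP//B3LYP-D3(BJ)/def2-SVP in the gas phase. The series closes with a 4.6 kcal/mol barrier in electronic energy above the separated molecules at PBE0-D3(BJ)/def2-SVP//B3LYP-D3(BJ)/def2-SVP in the gas phase.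

And the end of the path? The product holds N5, N6, N7, C9 and C3 in a drawn ring of five atoms. What energy separates it from the two starting molecules? The geometry's own level has a reaction energy in electronic energy between the separate, relaxed molecules of the two sides at B3LYP-D3(BJ)/def2-SVP in the gas phase that comes to -52.1 kcal/mol. Next you meet a reaction energy in electronic energy between the separate, relaxed molecules of the two sides at B3LYP/6-31G(d)//B3LYP-D3(BJ)/def2-SVP in the gas phase that comes to -42.4 kcal/mol. The pair of levels with one functional has a reaction energy in electronic energy between the separate, relaxed molecules of the two sides at M06-2X/6-311+G(d,p)//B3LYP-D3(BJ)/def2-SVP in the gas phase that comes to -55.5 kcal/mol. Its second member shows a reaction energy in electronic energy between the separate, relaxed molecules of the two sides at M06-2X/def2-TZVP//B3LYP-D3(BJ)/def2-SVP in the gas phase that comes to -52.0 kcal/mol. The series closes with a reaction energy in electronic energy between the separate, relaxed molecules of the two sides at PBE0-D3(BJ)/def2-SVP//B3LYP-D3(BJ)/def2-SVP in the gas phase that comes to -60.3 kcal/mol.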